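`COC(=O)[N:4]=[N+:7]=[N-:8].COC[C:2]#[C:9]C`

Look at the two molecules and begin with what sits on the reacting atoms. In the azide, N4 carries an ester group, and it is bonded directly to the carbonyl carbon of that group. From N4 the chain runs through N7, with its formal plus charge, to N8, with its formal minus charge, and N8 carries nothing else. In the alkyne, C2 carries a methoxymethyl group, so a methylene group stands between C2 and the ether oxygen. C9 carries a methyl group. Neither C2 nor C9 has a hydrogen on it.

Here is the reaction as drawn: `COC(=O)[N:4]=[N+:7]=[N-:8].COC[C:2]#[C:9]C>>COC[c:2]1[n:4](C(=O)OC)[n:7][n:8][c:9]1C`. The step drawn here, read from left to right, is a 1,3-dipolar cycloaddition of an azide to an alkyne.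

On the right you see a five-membered ring. In that ring N4 keeps its ester group, C2 keeps the methoxymethyl group, C9 keeps the methyl group, and N7 and N8 carry no substituent. The ring atoms come from both partners: N4, N7 and N8 from the azide, C2 and C9 from the alkyne. Two bonds form, N4-C2 and N8-C9. C2-C9 is a triple bond on the left and a ring bond on the right, and N4-N7 and N7-N8 are drawn double on the left and are ring bonds on the right. Keep your eye on those labels as we walk along the path.

For what comes next, energies are given in electronic energy at B3LYP-D3(BJ)/def2-SVP in the gas phase and a barrier is counted from the complex of the two partners, unless something else is named. Likewise, bond orders are Wiberg bond orders in the IAO basis.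

Now take the pairs N4 and C2, and N8 and C9. Where do they stand on the climb? The point at 25% of the stretch of the path in which the bonds change has an electronic energy at B3LYP-D3(BJ)/def2-SVP in the gas phase of 20.3 kcal/mol above the complex of the two partners, with 2.29 Å for N4-C2 (bond order 0.19), 2.22 Å for N8-C9 (0.24).

How high is the top of the climb? The calculation gives a barrier of 20.6 kcal/mol at B3LYP-D3(BJ)/def2-SVP in the gas phase, in electronic energy, above the complex of the two partners. Right beside it stands a barrier of 24.7 kcal/mol at ωB97M-V/def2-TZVP//B3LYP-D3(BJ)/def2-SVP in the gas phase, in electronic energy, above the complex of the two partners.

Where does the transition state lie? 31% of the stretch of the path in which the bonds change lies before the transition state. And how far have the two forming bonds come at the transition state? The two forming bonds have made 22% of their change in bond order at the transition state, on average: by that measure (under 40% early, over 60% late) it is early; where it lies on the way, in per cent of the stretch, is another measure. The path has a single stage.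

Now look again at N4-C2 and N8-C9. What lengths and bond orders do they reach where the stretch closes? The point at 100% of the stretch of the path in which the bonds change has an electronic energy at B3LYP-D3(BJ)/def2-SVP in the gas phase of 36.1 kcal/mol below the complex of the two partners, with 1.50 Å for N4-C2 (bond order 1.09), 1.39 Å for N8-C9 (1.22).

The path goes on beyond the point at 100% of that stretch: the energy there is still 24.2 kcal/mol above the minimum at the product end of the path. For the step as drawn you get a reaction energy of -60.3 kcal/mol at B3LYP-D3(BJ)/def2-SVP in the gas phase, in electronic energy, between the minima at the two ends of the path.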